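`Br[C:6]([CH:2]=[CH2:1])=[CH2:8].C[C:3](C1CC1)=[S:4]>>C[C@:3]1(C2CC2)[CH2:1][CH:2]=[C:6](Br)[CH2:8][S:4]1`

`N#C[C:6]([CH:2]=[CH2:1])=[CH2:8].C[C:3](C1CC1)=[S:4]>>C[C@:3]1(C2CC2)[CH2:1][CH:2]=[C:6](C#N)[CH2:8][S:4]1`

Read from left to right, both reactions drawn here are of one class: each is a hetero-Diels-Alder reaction of a diene with a thiocarbonyl compound.

What stays the same in both reactions is the thioketone: C3 carries a methyl group and a cyclopropyl ring, and S4 is double-bonded to C3. The carbon chain of the diene is shared as well, running C1, C2, C6, C8, with double bonds at C1-C2 and C6-C8. In the bromo member and the cyano member alike, two new bonds form: C1-C3 closes at one end of the diene, and C8-S4 closes at the other. No bond breaks outright as drawn. C3-S4 drops to a single bond, C1-C2 drops to a single bond and C6-C8 drops to a single bond, and C2-C6 rises to a double bond. One group changes: the bromo member has a bromine atom on C6, and the cyano member has a cyano group there. C6 forms no new bond itself, but it is bonded directly to C8, which gains the new bond to S4. Each product is a ring of six atoms, one sulfur and five carbons: S4, C3, C1, C2, C6 and C8. C3 keeps its methyl group and cyclopropyl ring, and the ring double bond lies at C2-C6. The bromo member's product has bromine on C6, and the cyano member's product has the cyano group there.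

Which barrier is the lower is said only for gaps over 1.0 kcal/mol; the energies at both levels rest on the geometries optimised at B3LYP-D3(BJ)/def2-SVP; both members' barriers are counted from the separated molecules; the numbers compared are electronic energies in the gas phase.

At B3LYP/def2-SVP one finds a barrier of 20.3 kcal/mol for the bromo member and of 19.2 kcal/mol for the cyano member; between the two lies a gap of 1.1 kcal/mol, the cyano member being the lower.

At B3LYP-D3(BJ)/def2-SVP, the bromo member has a barrier of 8.7 kcal/mol and the cyano member one of 7.9 kcal/mol; the gap, 0.8 kcal/mol, is too close to call.

The bromo member's barrier moves by -11.6 kcal/mol from B3LYP/def2-SVP to B3LYP-D3(BJ)/def2-SVP, the cyano member's by -11.3 kcal/mol; the gap between the two, counted as the cyano member's barrier less the bromo member's, changes from -1.1 kcal/mol to -0.8 kcal/mol, by 0.3 kcal/mol.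

Over 80 counted pairs, made of 107 reactions of this class, a gap moves by 0.5 kcal/mol in the median where a barrier moves by 11.7 kcal/mol (sizes alone), and by 1.2 kcal/mol or less in eight pairs of ten; where the gap is called at B3LYP/def2-SVP, in 46 pairs, the order holds at B3LYP-D3(BJ)/def2-SVP in 38, turns in 1 and is too close to call in 7; this pair is one of those counted.

With a further pair of the class in view, the gap at B3LYP/def2-SVP stands for the gap at B3LYP-D3(BJ)/def2-SVP, give or take 1.2 kcal/mol in eight cases of ten; a barrier by itself moves by 11.7 kcal/mol in the median, at least twice as far as a gap (0.5 kcal/mol); how true either level is lies outside these numbers.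

This pair's own move of the gap, 0.3 kcal/mol, lies within the 1.2 kcal/mol that covers eight cases of ten; the order of the two is called at B3LYP/def2-SVP and too close to call at B3LYP-D3(BJ)/def2-SVP.

How often such an estimate holds was counted on some computed cases of the class; for further cases it may hold less often.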